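This case begins with a forecaster who could see the structures, the bonds that change, the level, the medium and the question posed, and who could see no number of the calculation. The step as drawn is `C[c:4]1[n:10][n:11][cH:1][n:6][n:7]1.CCS[CH:9]=[CH2:2]>>CCS[C@H:9]1[C@:4]2(C)[N:10]=[N:11][C@@H:1]([N:6]=[N:7]2)[CH2:2]1`. The step drawn here, read from left to right, is a Diels-Alder reaction of an azine with an alkene. Partner A is `C[c:4]1[n:10][n:11][cH:1][n:6][n:7]1`, which bears C1, C4, N6, N7, N10 and N11, and partner B is `[CH2:2]=[CH:9]SCC`, which bears C2 and C9. Partner A is a six-membered ring of four nitrogens and two carbons. Within it, C1 carries a hydrogen and C4 carries a methyl group. Partner B carries an ethylthio group on C9, and C2 is its methylene end. The drawn product joins C1 to C2 and C4 to C9, so two bonds form and a bicyclic adduct results. N10-N11 and N7-N6 are drawn as double bonds in that product.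

The forecaster reasoned that electrons would flow from the alkene into the ring. It thought the sulfur lone pair would make C2 the nucleophilic end of partner B. The forecaster judged both ring carbons to be electrophilic. It thought the methyl group would donate mildly and encumber C4. C2 should therefore reach toward C1 with that bond well advanced. The C4-C9 contact should lag and stay long because it would join the two more substituted carbons. The forecaster reasoned that a ring carbon bearing only hydrogen would react readily with an alkene carrying a sulfur donor. It thought the methyl group would raise the barrier slightly. The forecaster concluded with a single value for the electronic barrier above the separated molecules. It reasoned that the step would release much energy, so the transition state should come early.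

The calculation takes up these questions in turn, beginning with the geometry of the saddle point. The optimised saddle point has C4-C9 measuring 2.41 Å at the transition state, and the forecast of 2.55 Å for C4-C9 came out 0.14 Å too long, which counts as a hit. The same structure carries C1-C2 measuring 1.94 Å. The forecast of 2.15 Å for C1-C2 came out 0.21 Å too long. For comparison, the path ends with C4-C9 measuring 1.57 Å at the product end of the path and C1-C2 measuring 1.55 Å.

Geometry alone leaves open how the electrons have rearranged, and bond orders address that. The charges are IAO charges and the bond orders are of Wiberg's kind, in the IAO basis, at B3LYP-D3(BJ)/def2-SVP. In these terms the forming bonds stand at a C4-C9 bond order of 0.24 at the transition state and a C1-C2 bond order of 0.50. The ring and alkene bonds that change order have an N7-N6 bond order of 1.60, an N10-N11 bond order of 1.58 and a C9-C2 bond order of 1.42. The path runs in one stage, and along the path C4-C9 lags behind C1-C2. C4-C9 has made 26% of its change in bond order at the transition state, and C1-C2 has made 52% of its change in bond order. The two forming bonds have made 39% of their change in bond order on average. Concerning the position of the transition state, the blind forecast that the transition state would be early holds: the transition state is early.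

Charge transfer between the partners is the next quantity to examine. Here partner A has taken up 0.20 e of charge at the transition state, and partner B has given up 0.20 e of charge at the transition state. On the frontier orbitals of the separate partners, the gap from the HOMO of partner A to the LUMO of partner B at B3LYP-D3(BJ)/def2-SVP, 6.7 eV, is larger than the gap from the HOMO of partner B to the LUMO of partner A at B3LYP-D3(BJ)/def2-SVP, 2.8 eV.

The energy of the step remains. Barriers are counted from the separated molecules; unless something else is named they are given in electronic energy, in the gas phase, at PBE0-D3(BJ)/def2-SVP//B3LYP-D3(BJ)/def2-SVP. Reshaping the first partner costs 20.5 kcal/mol of electronic energy to distort partner A into its transition-state shape at B3LYP-D3(BJ)/def2-SVP in the gas phase. The second partner requires 10.6 kcal/mol of electronic energy to distort partner B into its transition-state shape at B3LYP-D3(BJ)/def2-SVP in the gas phase. Against these stands an electronic interaction energy of -22.5 kcal/mol between the two distorted partners at the transition state at B3LYP-D3(BJ)/def2-SVP in the gas phase. The 20.5 kcal/mol of electronic energy to distort partner A, the 10.6 kcal/mol of electronic energy to distort partner B and the electronic interaction energy of -22.5 kcal/mol between them add up to the barrier of 8.6 kcal/mol in electronic energy above the separated molecules at B3LYP-D3(BJ)/def2-SVP in the gas phase. The figure on which this discussion rests is a barrier in electronic energy above the separated molecules at PBE0-D3(BJ)/def2-SVP//B3LYP-D3(BJ)/def2-SVP in the gas phase that comes to 5.2 kcal/mol. The blind forecast of 15.0 kcal/mol for the barrier in electronic energy above the separated molecules at PBE0-D3(BJ)/def2-SVP//B3LYP-D3(BJ)/def2-SVP in the gas phase came out 9.8 kcal/mol too high.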